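`C[C:2](C)=[N+:8]=[CH-:9].C#[CH:6]`

Notes to self on this step. Bonds to make: C9-H6 forms and C2-C6 forms. Bond to give up: C6-H6 breaks. The whole change as drawn is `C[C:2](C)=[N+:8]=[CH-:9].C#[CH:6]>>C#[C:6][C:2](C)(C)[N:8]=[CH2:9]`.

Reading the structures: `C[C:2](C)=[N+:8]=[CH-:9]` has a cumulated chain C2, N8, C9, with two methyl groups on C2, a formal positive charge on N8 and a formal negative charge on C9. The other molecule is `C#[CH:6]`, and C6 carries H6. In the product `C#[C:6][C:2](C)(C)[N:8]=[CH2:9]` the ethynyl group sits on C2, H6 has moved to C9, and C2-N8 drops to a single bond while N8 stays doubly bonded to C9. No formal charges remain in the product as drawn. Two molecules go in, one comes out, all within one step.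

Bookkeeping on the method: the saddle point and the minima on both sides were optimised at B3LYP-D3(BJ)/def2-SVP in the gas phase, and every other level is a single point on those structures. Convention for what comes next: unless something else is named, an energy here is an electronic energy at B3LYP-D3(BJ)/def2-SVP in the gas phase, and a barrier is counted from the separated molecules.

Questions to keep open. How high is the climb at the level that found the geometries? What does the dispersion term contribute to it? What do the single points give?

For the geometries' own level, the saddle point comes with a barrier of 11.4 kcal/mol in electronic energy above the separated molecules at B3LYP-D3(BJ)/def2-SVP in the gas phase. Next, the same name minus the dispersion term, where I get a barrier of 16.6 kcal/mol in electronic energy above the separated molecules at B3LYP/def2-SVP//B3LYP-D3(BJ)/def2-SVP in the gas phase. On that term itself: at B3LYP-D3(BJ)/def2-SVP, in electronic energy, the D3(BJ) dispersion term lowers the barrier, counted from the separated molecules, by 5.2 kcal/mol. Then the remaining single point, which yields a barrier of 15.3 kcal/mol in electronic energy above the separated molecules at ωB97M-V/def2-TZVP//B3LYP-D3(BJ)/def2-SVP in the gas phase. Against the starting level, in electronic energy in the gas phase, the change from B3LYP-D3(BJ)/def2-SVP to ωB97M-V/def2-TZVP//B3LYP-D3(BJ)/def2-SVP raises the barrier, counted from the separated molecules, by 3.9 kcal/mol.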